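Let us put the chain on the board as drawn: `C/[N:6]=[N:1]/[N:4]=[C:3](\N)O`. N6 carries a methyl group and is doubly bonded to N1. N1 is singly bonded to N4, and N4 is doubly bonded to C3. C3 itself carries an amino group and a hydroxyl group. The other side of the arrow is `C[N:6]1[N:1]=[N:4][C:3]1(N)O`, a ring of four atoms in which C3 keeps both of its groups and N6 keeps its methyl.

What has to happen can be read off these two drawings. C3-N6 forms. C3-N4 drops to a single bond, N1-N4 rises to a double bond, and N1-N6 drops to a single bond. The reacting atoms form a ring of four atoms at the transition state.

What would one say from the structures alone? The forecaster reasoned that this is a four-electron ring closure of a conjugated chain with two double bonds. It reasoned that a small ring made at the cost of conjugation should leave the product well above the reactant, so the transition state should come late. The forecaster thought that the amino and hydroxyl groups would make C3 resistant to attack by N6 and would raise the barrier. It thought that the nitrogen lone pairs could assist the twisting of the chain and would bring the barrier down somewhat. The forecaster expected the barrier to be of the size usual for thermal closures of this kind. It also expected the new bond and the shift of the double bonds to go in a single event, with no intermediate or plateau on the way.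

Now we walk the path. We write two conventions on the board: unless something else is named, an energy here is an electronic energy at B3LYP-D3(BJ)/def2-SVP in the gas phase, and a barrier is counted from the minimum at the reactant end of the path, and by bond order is meant the Wiberg bond order in the IAO basis, by charge the IAO charge.

We keep our eyes on the gap between C3 and N6. On the reactant side of the summit, 25% into the stretch of the path in which the bonds change, the electronic energy at B3LYP-D3(BJ)/def2-SVP in the gas phase stands at 30.7 kcal/mol above the minimum at the reactant end of the path; C3-N6 is 2.10 Å long (bond order 0.21).

Where is the summit itself? In the calculation, the transition state lies at 52% of the stretch of the path in which the bonds change. On its position: the blind forecast that the transition state would be late does not hold: judged by how far the bond changes have come, the transition state is central.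

How high is it? The climb comes out as a 33.5 kcal/mol barrier in electronic energy above the minimum at the reactant end of the path at B3LYP-D3(BJ)/def2-SVP in the gas phase. A single-point energy on the same geometry yields a 30.5 kcal/mol barrier in electronic energy above the minimum at the reactant end of the path at ωB97M-V/def2-TZVP//B3LYP-D3(BJ)/def2-SVP in the gas phase. Set against the path's own height, the blind forecast of 32.0 kcal/mol for the barrier in electronic energy above the minimum at the reactant end of the path at B3LYP-D3(BJ)/def2-SVP in the gas phase lies 1.5 kcal/mol under the calculated value and counts as a hit.

Next we look at the same pair of atoms on the product side. There, 76% into the stretch of the path in which the bonds change, the electronic energy at B3LYP-D3(BJ)/def2-SVP in the gas phase stands at 31.7 kcal/mol above the minimum at the reactant end of the path; C3-N6 is 1.68 Å long (bond order 0.69).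

That leaves the form of the path as a whole. The blind forecast that the path would run in one stage holds: the path runs in one stage.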